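Which groups sit on or next to the reacting atoms? In `C[C:1]([CH:3]=[CH2:7])=[CH2:2].O=C1C=CC(=O)[CH:9]=[C:5]1Br>>C[C:1]1=[CH:3][CH2:7][C@:5]2(Br)C(=O)C=CC(=O)[C@@H:9]2[CH2:2]1`, the diene `[CH2:7]=[CH:3][C:1](=[CH2:2])C` carries a methyl group on C1 and a hydrogen on C3, its two inner carbons. Its two ends, C2 and C7, are methylene ends.

And the partner? The dienophile `O=C1C=CC(=O)[C:5](Br)=[CH:9]1` is a bromobenzoquinone, a ring of six carbons with two carbonyl groups. C5 carries the bromine and C9 a hydrogen, and each of these two carbons stands next to a carbonyl carbon.

As drawn, from left to right, this step is a Diels-Alder reaction.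

What is new on the product side? C7-C5 forms, and it joins a methylene end to the carbon with the bromine. C2-C9 forms, and it joins the other methylene end to the carbon with the hydrogen.

What is gone? C7-C3, C1-C2 and C5-C9 are drawn double on the left, and each drops to a single bond. C3-C1 rises to a double bond.

What is the product? The molecule `C[C:1]1=[CH:3][CH2:7][C@:5]2(Br)C(=O)C=CC(=O)[C@@H:9]2[CH2:2]1` is bicyclic. C1, C3, C7, C5, C9 and C2 make up a new six-membered ring, and it shares C5-C9 with the quinone's ring. C5 now bears the bromine, a carbonyl carbon, C7 and C9. C9 bears a hydrogen, a carbonyl carbon, C2 and C5.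

A reaction energy is the difference between the separate, relaxed molecules of the two sides; the two levels differ in how the energy is computed, not in the structures: the geometries are those of B3LYP-D3(BJ)/def2-SVP; the energies are electronic, in the gas phase.

This step's reaction energy reads -44.2 kcal/mol at M06-2X/def2-TZVP and -47.4 kcal/mol at ωB97M-V/def2-TZVP: a shift of -3.2 kcal/mol.

For this class (4,069 counted steps), the shift has its median at -2.7 kcal/mol; -4.1 kcal/mol to -1.8 kcal/mol holds eight of ten; among those counted, this step lies inside that span.

For a further step in this class, take 2.7 kcal/mol off the value at M06-2X/def2-TZVP, and the result estimates that step's reaction energy at ωB97M-V/def2-TZVP, with a margin of 1.4 kcal/mol, that span's farthest reach from its median; such a margin covers the move from one level to the other and says nothing of the error left at the second.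

On this step: -44.2 kcal/mol less 2.7 kcal/mol gives -46.9 kcal/mol; the calculation at ωB97M-V/def2-TZVP has -47.4 kcal/mol; the difference, 0.5 kcal/mol, is inside the margin.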